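`C[C:2]#[C:7][CH2:8][O:4][S@@:5](=O)c1ccc(Cl)cc1`

In the propargyl sulfinate at the centre of this case, the reacting atoms stand in one chain, and each carries its own groups: C2 bears a methyl group and is triple-bonded to C7, C7 is joined to the methylene carbon C8, C8 holds O4, and O4 is bound to S5, which carries a further oxygen and a benzene ring with chlorine opposite the sulfur. The reaction as drawn is `C[C:2]#[C:7][CH2:8][O:4][S@@:5](=O)c1ccc(Cl)cc1>>C[C:2](=[C:7]=[CH2:8])[S:5](=O)(c1ccc(Cl)cc1)=[O:4]`.

The step drawn here, read from left to right, is a [2,3] rearrangement of a propargyl sulfinate to an allenyl sulfone.

Reading the two sides against each other, C2-S5 forms and C8-O4 breaks. C7-C8 rises to a double bond, O4-S5 rises to a double bond, and C2-C7, drawn triple on the left, is drawn double on the right. In the product, C2 carries the methyl group and S5, C8 is the methylene end of the allene, and S5 holds two oxygens and the benzene ring.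

The saddle point and the minima on both sides were optimised at B3LYP-D3(BJ)/def2-SVP in the gas phase; every other level is a single point on those structures. At the saddle point the reacting atoms form a ring of five atoms: C2, C7, C8, O4 and S5. How high does this saddle point lie above the reactant, and how far does that figure differ from one level to the next? What energy separates the two ends of the step at each level?

For what comes next, unless something else is named, barriers are counted from the reactant at its lowest located minimum and given in electronic energy, in the gas phase, at B3LYP-D3(BJ)/def2-SVP. The level of the optimisation itself gives a 33.3 kcal/mol barrier above the reactant at its lowest located minimum, in electronic energy at B3LYP-D3(BJ)/def2-SVP in the gas phase. Among the single points, the calculation has a 34.3 kcal/mol barrier above the reactant at its lowest located minimum, in electronic energy at B3LYP/6-31G(d)//B3LYP-D3(BJ)/def2-SVP in the gas phase. The next single point yields a 23.2 kcal/mol barrier above the reactant at its lowest located minimum, in electronic energy at PBE0-D3(BJ)/def2-TZVP//B3LYP-D3(BJ)/def2-SVP in the gas phase. The remaining one comes to a 34.4 kcal/mol barrier above the reactant at its lowest located minimum, in electronic energy at ωB97X-D/6-311+G(d,p)//B3LYP-D3(BJ)/def2-SVP in the gas phase.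

Now the two ends of the step. The level of the optimisation returns a reaction energy of -0.9 kcal/mol between the reactant and the product, each at its lowest located minimum, in electronic energy at B3LYP-D3(BJ)/def2-SVP in the gas phase. The first single point has a reaction energy of -1.4 kcal/mol between the reactant and the product, each at its lowest located minimum, in electronic energy at B3LYP/6-31G(d)//B3LYP-D3(BJ)/def2-SVP in the gas phase. The second gives a reaction energy of -16.6 kcal/mol between the reactant and the product, each at its lowest located minimum, in electronic energy at PBE0-D3(BJ)/def2-TZVP//B3LYP-D3(BJ)/def2-SVP in the gas phase. The third stands at a reaction energy of -3.1 kcal/mol between the reactant and the product, each at its lowest located minimum, in electronic energy at ωB97X-D/6-311+G(d,p)//B3LYP-D3(BJ)/def2-SVP in the gas phase.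

That leaves the shifts of the barrier against the level of the optimisation. Going from B3LYP-D3(BJ)/def2-SVP to PBE0-D3(BJ)/def2-TZVP//B3LYP-D3(BJ)/def2-SVP, in electronic energy in the gas phase, lowers the barrier, counted from the reactant at its lowest located minimum, by 10.1 kcal/mol. In the same way, going from B3LYP-D3(BJ)/def2-SVP to ωB97X-D/6-311+G(d,p)//B3LYP-D3(BJ)/def2-SVP, in electronic energy in the gas phase, raises the barrier, counted from the reactant at its lowest located minimum, by 1.1 kcal/mol. Outside that comparison, ωB97M-V/def2-TZVP, which benchmarks usually find more accurate, gives this step a barrier of 28.8 kcal/mol on the same geometries. For steps of this kind ωB97M-V/def2-TZVP puts the reaction energy about 10 kcal/mol lower than ωB97X-D/6-311+G(d,p) does, which would make it about -13 kcal/mol for this step.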